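In `O[CH:8]([OH:2])[CH3:4].O=[C:3]=[NH:6]>>O[CH:8]=[O:2].O=[C:3]([NH2:6])[CH3:4]`, you have two bonds to make, C4-C3 and H2-N6, and two bonds to break, C8-C4 and O2-H2. The steps of its class are taken from two public data sets and computed anew: those in which the same pattern of bonds between the same elements forms, breaks and changes in order. What are the two molecules on the left? The one carrying C8 is acetaldehyde hydrate, and its partner is isocyanic acid. Look at C8 in the hydrate: it bears one hydrogen, two hydroxyl groups and the methyl carbon C4. Which of the two hydroxyl groups takes part? It is the one made up of O2 and H2; the other has no label, and its oxygen stays on C8 from start to end. C4 carries three hydrogens, and they stay on it as well. Now turn to the partner. It is a chain of three heavy atoms, with an oxygen doubly bonded to C3 and C3 doubly bonded to N6. C3 bears no hydrogen, and N6 bears one. Do any bonds change without being made or broken outright? Yes, you have two of those. C8-O2 rises to a double bond. N6-C3 drops to a single bond. At the saddle point the reacting atoms form a ring of six atoms: C8, O2, H2, N6, C3 and C4. And what comes out on the right? One product is formic acid, in which C8 now has a double bond to O2. The other is acetamide, in which C3 now bears the methyl group and N6 has the former H2 as its second hydrogen.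

Counted from the separated molecules: electronic energies, gas phase, geometries from B3LYP-D3(BJ)/def2-SVP throughout. Between B3LYP/def2-SVP and B3LYP-D3(BJ)/def2-SVP this step's barrier moves by -5.2 kcal/mol: from 64.3 kcal/mol to 59.1 kcal/mol. For that change the class's median is -6.7 kcal/mol over 130 steps computed alike; eight of ten lie between -8.1 kcal/mol and -5.5 kcal/mol; this step lies over the upper end of that span. A next step of this class computed alike: its barrier at B3LYP/def2-SVP plus the class's median, give or take 1.4 kcal/mol, is what to expect at B3LYP-D3(BJ)/def2-SVP: it held in eight of ten or more of these steps. For this step the sum is 57.6 kcal/mol and the barrier at B3LYP-D3(BJ)/def2-SVP 59.1 kcal/mol: 1.5 kcal/mol apart, outside the allowance; taken as it is, the barrier at B3LYP/def2-SVP misses that at B3LYP-D3(BJ)/def2-SVP by 5.2 kcal/mol; this step is one of the 130 steps counted.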